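Which groups sit on the reacting atoms of `CC[C:2](C)=[N+:8]=[N-:7].CC(=O)OCC[C:9]#[CH:6]>>CC[C@@:2]1(C)[N:8]=[N:7][C:9](CCOC(C)=O)=[CH:6]1`? C2, the carbon end of the diazo unit, carries a methyl and an ethyl group. N8 stands next to it, and N7 is the nitrogen at the far end. C6 is the terminal carbon of the triple bond and bears one hydrogen. C9, the other end of that triple bond, bears a two-carbon chain that ends in the ester group.

What kind of step joins these ends? The step drawn here, read from left to right, is a 1,3-dipolar cycloaddition of a diazo compound to an alkyne. Two bonds form, C2-C6 and N7-C9. The product holds a five-membered ring, with both alkyl groups on C2.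

How high should the climb be from these structures alone? The forecaster reasoned that the two alkyl groups on C2 would lift the highest occupied level of the diazo compound and lower the barrier. It also expected them to get in the way at the forming C2-C6 bond. The chain on C9 should slightly reduce the electrophilicity of the alkyne. The forecaster judged the barrier from the balance of these effects.

How far down should the step lead? The forecaster reasoned that two pi bonds would give way to two new sigma bonds, so the step should be strongly downhill.

What does the calculation say about the climb? Unless something else is named, an energy here is an electronic energy at ωB97M-V/def2-TZVP on geometries from B3LYP-D3(BJ)/def2-SVP in the gas phase and a barrier is counted from the separated molecules. The saddle point stands at a barrier of 9.7 kcal/mol above the separated molecules, in electronic energy at ωB97M-V/def2-TZVP//B3LYP-D3(BJ)/def2-SVP in the gas phase. The blind forecast of 17.0 kcal/mol for the barrier in electronic energy above the separated molecules at ωB97M-V/def2-TZVP//B3LYP-D3(BJ)/def2-SVP in the gas phase proved 7.3 kcal/mol too high.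

What happens to that figure as the kind of energy changes? The first stop is a barrier of 10.9 kcal/mol above the separated molecules, in electronic energy with zero-point energy at ωB97M-V/def2-TZVP//B3LYP-D3(BJ)/def2-SVP in the gas phase. Next comes a barrier of 10.1 kcal/mol above the separated molecules, in enthalpy at ωB97M-V/def2-TZVP//B3LYP-D3(BJ)/def2-SVP in the gas phase. The step then shows a barrier of 25.1 kcal/mol above the separated molecules, in free energy (harmonic, 1 atm) at ωB97M-V/def2-TZVP//B3LYP-D3(BJ)/def2-SVP in the gas phase.

The treatment of low modes after Grimme gives each vibration an entropy between that of a harmonic oscillator and that of a free rotor, closer to the rotor the softer the vibration, while zero-point energy and enthalpy stay harmonic. This treatment yields a barrier of 25.4 kcal/mol above the separated molecules, in free energy (low modes after Grimme, 1 atm) at ωB97M-V/def2-TZVP//B3LYP-D3(BJ)/def2-SVP in the gas phase. The standard state is the last choice, and here stand a barrier of 23.2 kcal/mol above the separated molecules, in free energy (harmonic, 1 M) at ωB97M-V/def2-TZVP//B3LYP-D3(BJ)/def2-SVP in the gas phase and a barrier of 23.5 kcal/mol above the separated molecules, in free energy (low modes after Grimme, 1 M) at ωB97M-V/def2-TZVP//B3LYP-D3(BJ)/def2-SVP in the gas phase.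

What does the method do on fixed structures? Level after level on the same structures (the saddle point and the minima on both sides, from B3LYP-D3(BJ)/def2-SVP), the barrier in electronic energy above the separated molecules in the gas phase reads 5.3 kcal/mol at B3LYP-D3(BJ)/def2-SVP, 9.2 kcal/mol at B3LYP-D3(BJ)/def2-TZVP, 9.3 kcal/mol at M06-2X/6-311+G(d,p), 12.5 kcal/mol at ωB97X-D/def2-TZVP and 9.7 kcal/mol at ωB97M-V/def2-TZVP. Measured from the level of the geometries, in electronic energy in the gas phase, the change from B3LYP-D3(BJ)/def2-SVP to B3LYP-D3(BJ)/def2-TZVP//B3LYP-D3(BJ)/def2-SVP raises the barrier, counted from the separated molecules, by 3.9 kcal/mol. In the same way, in electronic energy in the gas phase, the change from B3LYP-D3(BJ)/def2-SVP to M06-2X/6-311+G(d,p)//B3LYP-D3(BJ)/def2-SVP raises the barrier, counted from the separated molecules, by 4.0 kcal/mol. Likewise, in electronic energy in the gas phase, the change from B3LYP-D3(BJ)/def2-SVP to ωB97X-D/def2-TZVP//B3LYP-D3(BJ)/def2-SVP raises the barrier, counted from the separated molecules, by 7.2 kcal/mol.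

Where does the step lead? The path closes with a -56.1 kcal/mol reaction energy between the minima at the two ends of the path, in electronic energy at ωB97M-V/def2-TZVP//B3LYP-D3(BJ)/def2-SVP in the gas phase. The geometry's own level records a -50.9 kcal/mol reaction energy between the minima at the two ends of the path, in electronic energy at B3LYP-D3(BJ)/def2-SVP in the gas phase. The step also carries a -61.6 kcal/mol reaction energy between the separate, relaxed molecules of the two sides, in electronic energy at ωB97M-V/def2-TZVP//B3LYP-D3(BJ)/def2-SVP in the gas phase. The blind forecast of -50.0 kcal/mol for the reaction energy in electronic energy between the separate, relaxed molecules of the two sides at ωB97M-V/def2-TZVP//B3LYP-D3(BJ)/def2-SVP in the gas phase proved 11.6 kcal/mol too high.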